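`N/[C:2](O)=[CH:9]\C[CH:3]=O`

C2-H3 and C3-C9 have to form and C3-H3 has to break in `N/[C:2](O)=[CH:9]\C[CH:3]=O>>N[C@@H:2](O)[C@H:9]1C[C:3]1=O`. A carbon-carbon bond forms, a carbon-hydrogen bond forms, a carbon-hydrogen bond breaks and a carbon-carbon double bond becomes a single bond: this pattern the step shares with the other members of its class, steps that start from one molecule, all from a public data set, all recomputed alike. The class takes in which changing bonds share an atom and leaves out all else in a structure; in size the members go up to 9 non-hydrogen atoms. The reactant is an open chain of four carbons. C2, at one end, carries an amino group and a hydroxyl group and is double-bonded to C9, which bears one hydrogen. The amino group and the methylene carbon stand on the same side of that double bond. The methylene carbon links C9 to C3, the aldehyde carbon at the other end of the chain, with its oxygen doubly bonded and H3 as the aldehyde hydrogen. H3 passes from C3 to C2, C3-C9 closes across the methylene carbon, and C2-C9 drops to a single bond. At the saddle point the reacting atoms form a ring of four atoms. The product holds a new ring of three carbons, made of C3, C9 and the methylene carbon. C3 is now a ketone carbon inside that ring. C9 bears its hydrogen and, outside the ring, C2. C2 is now a saturated carbon with the amino group, the hydroxyl group and the former H3, and the drawing gives C2 and C9 each a set configuration. Gas phase, electronic energies, barriers from the minimum at the reactant end of the path; the geometries come from B3LYP-D3(BJ)/def2-SVP. From B3LYP/def2-SVP to B3LYP-D3(BJ)/def2-SVP this step's barrier goes from 68.0 kcal/mol to 67.8 kcal/mol: by -0.2 kcal/mol. For that change the class's median is +0.1 kcal/mol over 53 steps computed alike; eight of ten lie between -0.6 kcal/mol and +0.7 kcal/mol; this step lies inside that span. In the median the class hardly moves, by +0.1 kcal/mol: what matters is the allowance; take the barrier at B3LYP/def2-SVP of a next step computed alike and add the median of its class; the barrier at B3LYP-D3(BJ)/def2-SVP should lie within 0.7 kcal/mol of that: the sum lay that near in eight of ten or more of the steps counted. With nothing added this step's barriers at B3LYP/def2-SVP and at B3LYP-D3(BJ)/def2-SVP lie 0.2 kcal/mol apart; the sum with the median, 68.1 kcal/mol, is 0.3 kcal/mol off, within the allowance; here the barrier at B3LYP/def2-SVP taken as it is lies nearer than the sum. The 53 steps counted include this step.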